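The bonds to be made and broken can be read from `[H]/N=[CH:6]\[C:8](N)=[C:5](\N)[NH:1]C>>[H]/N=[CH:6]\[NH:1]C.N[C:8]#[C:5]N`: N1-C6 forms, while C8-C6 and N1-C5 break. The bonds that change in this step: a carbon-nitrogen bond forms, a carbon-carbon bond breaks, a carbon-nitrogen bond breaks and a carbon-carbon double bond becomes a triple bond; the members of its class, steps that start from one molecule, drawn from a public data set and recomputed here, share this pattern. The sorting looks at the changing bonds and at which of them share an atom, at nothing beyond in the molecule; the members hold up to 10 non-hydrogen atoms. The reactant is one open-chain molecule built on the double bond C5-C8. C5 carries an amino group and the nitrogen N1, which bears one hydrogen and a methyl group. C8 carries a second amino group and the carbon C6. C6 is the carbon of an imine group: it has one hydrogen and a double bond to a nitrogen that also bears one hydrogen. N1 and C6 share no bond in the reactant, and the chain between them runs through C5 and C8. These four atoms are the reacting atoms, and at the saddle point they form a ring of four atoms. One molecule gives two. One product is an amidine, in which C6 bears N1 in place of C8. In the other product, diaminoacetylene, C5-C8 rises to a triple bond, and C5 and C8 each bear one amino group and nothing else. The geometries come from B3LYP-D3(BJ)/def2-SVP; the barriers, electronic energies in the gas phase, count from the minimum at the reactant end of the path. At B3LYP-D3(BJ)/def2-SVP this step's barrier is 80.4 kcal/mol, at ωB97M-V/def2-TZVP 82.3 kcal/mol: a move by +1.9 kcal/mol. For that change the class's median is +0.5 kcal/mol over 56 steps computed alike; eight of ten lie between -3.4 kcal/mol and +5.5 kcal/mol; this step lies inside that span. The class's median move is small, +0.5 kcal/mol, so it is the allowance that counts; what carries over to a next step computed alike is the barrier at B3LYP-D3(BJ)/def2-SVP plus the class's median, with an allowance of 5.0 kcal/mol, as an estimate of the barrier at ωB97M-V/def2-TZVP: of the steps counted, eight of ten or more bear that out. This step's own barriers, 80.4 kcal/mol at B3LYP-D3(BJ)/def2-SVP and 82.3 kcal/mol at ωB97M-V/def2-TZVP, differ by 1.9 kcal/mol; once the median is added the distance is 1.4 kcal/mol (the sum: 80.9 kcal/mol): within the allowance. This step is itself among the 56 steps counted.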